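The bonds to deal with in `CO[C:8](C[CH:5](C)[CH2:2][OH:4])=[O:3]>>CO[C:8]1([OH:3])C[CH:5]1C.[O:4]=[CH2:2]` are these: C5-C8 and O3-H4 have to be made, and C5-C2 and O4-H4 have to be broken. I start with the starting material, `CO[C:8](=[O:3])C[CH:5](C)[CH2:2][OH:4]`: it is a methyl ester with a free alcohol at the far end of a branched chain. C8 is the ester carbon and O3 is its carbonyl oxygen. C5 is the branch carbon. It carries a methyl group, a methylene that leads to C8, and C2, the methylene that holds the alcohol oxygen O4 with its hydrogen H4.

Now the other side of the arrow. In `CO[C:8]1([OH:3])C[CH:5]1C`, C5 and C8 are bonded to each other, and with the methylene between them they make a ring of three carbons. C8 now carries the methoxy group and a hydroxyl group, and that hydroxyl is O3 with the former H4 on it. The second product, `[CH2:2]=[O:4]`, is formaldehyde, made of C2 and O4. C2-O4 rises to a double bond. C8-O3 drops to a single bond. In plain terms, C5 swaps one carbon partner, C2, for another, C8, and H4 passes from one oxygen to the other. The calculation has the reacting atoms in a ring of six atoms at the transition state: C5, C2, O4, H4, O3 and C8.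

That leaves several things open for anyone who wants to judge this reaction. How high is the climb? Where on the path does the transition state lie? Do the bonds change together, or one after the other? And where does the product end lie in energy?

For the numbers that come next, the level is B3LYP-D3(BJ)/def2-SVP in the gas phase and the energies are given in electronic energy, unless something else is named; a barrier is counted from the minimum at the reactant end of the path. The bond orders are of Wiberg's kind, in the IAO basis and the charges are IAO charges.

Look at C5 and C8, the pair that have to join, and at H4 between its two oxygens. For these four bonds, at 26% of the stretch of the path in which the bonds change the electronic energy at B3LYP-D3(BJ)/def2-SVP in the gas phase is 44.9 kcal/mol above the minimum at the reactant end of the path, with C5-C8 at 2.18 Å (bond order 0.08), O3-H4 at 1.53 Å (0.14), C5-C2 at 1.94 Å (0.84), O4-H4 at 0.98 Å (0.72).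

Take the top of the climb next. The transition state comes at 61% of the stretch of the path in which the bonds change, and judged by how far the bond changes have come, the transition state is late. The climb comes out as a 73.1 kcal/mol barrier in electronic energy above the minimum at the reactant end of the path at B3LYP-D3(BJ)/def2-SVP in the gas phase, with a 77.5 kcal/mol barrier in electronic energy above the minimum at the reactant end of the path at ωB97M-V/def2-TZVP//B3LYP-D3(BJ)/def2-SVP in the gas phase beside it.

How do the four bonds stand at that top? In the structure there, at 61% of the stretch of the path in which the bonds change the electronic energy at B3LYP-D3(BJ)/def2-SVP in the gas phase is 73.1 kcal/mol above the minimum at the reactant end of the path, with C5-C8 at 1.90 Å (bond order 0.47), O3-H4 at 1.06 Å (0.60), C5-C2 at 2.25 Å (0.35), O4-H4 at 1.40 Å (0.25). O3-H4 is further along than C5-C8 at the transition state, and O4-H4 is further along than C5-C8 at the transition state. For the two bonds to H4, at the transition state, O4-H4 and O3-H4 are about equally far along.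

Now the whole stretch: do the bonds move as one, or in turn? On the hydrogen side, O3-H4 reaches half of its change at 51% of the stretch of the path in which the bonds change, and O4-H4 reaches half of its change at 51% of that stretch. On the carbon side, C5-C2 reaches half of its change at 53% of that stretch, and C5-C8 reaches half of its change at 61% of that stretch. As for the profile, the path runs in one stage.

Now turn to the other side of the top, and keep an eye on the two bonds that have to break. On that side, at 99% of the stretch of the path in which the bonds change the electronic energy at B3LYP-D3(BJ)/def2-SVP in the gas phase is 63.3 kcal/mol above the minimum at the reactant end of the path, with C5-C8 at 1.59 Å (bond order 0.84), O3-H4 at 0.98 Å (0.77), C5-C2 at 2.56 Å (0.06), O4-H4 at 1.69 Å (0.09).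

At 99% of that stretch the path is not yet at its end: the energy there lies 13.7 kcal/mol above the minimum at the product end of the path. The calculation has a reaction energy of 49.6 kcal/mol in electronic energy between the minima at the two ends of the path at B3LYP-D3(BJ)/def2-SVP in the gas phase.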